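Student: If ethene and the N-vinyl formamide swap a hydrogen for a formyl group in one step, what does the saddle point look like and how high does it stand?

Tutor: Let us read the drawings before anything else. The reactants are `C=[CH2:7]` and `C=C[NH:4][CH:2]=O`. C7 is an alkene carbon of ethene, and H7 is one of the hydrogens on it. In the other reactant, N4 carries a vinyl group, one hydrogen of its own, and the formyl carbon C2, which is double-bonded to oxygen and bears a hydrogen. The products are `C=[CH:7][CH:2]=O` and `C=C[NH2:4]`. Setting the two sides next to each other gives the list of changes. H7-C7 breaks and N4-C2 breaks. C2-C7 forms and N4-H7 forms. The four reacting atoms C7, H7, N4 and C2 make a ring of four atoms at the transition state.

What would one expect from the structures alone? A forecaster who saw no number reasoned that neither reactant offers help, since it saw no charge, no metal and no good leaving group. It reasoned that the nitrogen lone pair lends N4-C2 partial double-bond character, so this bond should be strong. It thought the vinylic bond to hydrogen would be stronger than an alkyl one. The forecaster expected the hydrogen to bridge two heavy atoms at an angle unlike a straight line, inside a ring of four. From all this the forecaster concluded that the barrier should be the kind that uncatalysed exchanges of sigma bonds carry. On geometry, the forecaster argued that C2 has to leave nitrogen for carbon, so N4-C2 should be substantially stretched before the new carbon-carbon contact could develop. It pictured the light hydrogen as shared between both centres, with N4-H7 expected to be only moderately formed. The forecaster inferred that N4-C2 would have come further than N4-H7.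

Now the saddle point itself. The calculation places C2-C7 at 1.94 Å and N4-H7 at 1.30 Å and H7-C7 at 1.38 Å and N4-C2 at 1.68 Å at the transition state. On the bond from nitrogen to the formyl carbon: the forecast of 1.95 Å for N4-C2 was 0.27 Å too long. On the bond from nitrogen to hydrogen: the forecast of 1.35 Å for N4-H7 was 0.05 Å too long, which counts as a hit.

Lengths of unlike bonds are awkward to set side by side, and bond orders help here. A word on terms: by bond order is meant the Wiberg bond order in the IAO basis, by charge the IAO charge, at B3LYP-D3(BJ)/def2-SVP on the data set's geometries. For the two bonds at the formyl carbon the calculation gives a plain statement: at the transition state, N4-C2 and C2-C7 are about equally far along. In shares, N4-C2 has made 45% of its change in bond order at the transition state, and C2-C7 has made 45% of its change in bond order. For the two bonds at hydrogen, H7-C7 has made 61% of its change in bond order, and N4-H7 has made 44% of its change in bond order. On N4-C2 against N4-H7: the blind forecast that N4-C2 would be further along than N4-H7 at the transition state stays open: the calculation does not settle it. Over the whole ring, on average the four forming and breaking bonds stand at 49% of their change in bond order at the transition state, and the saddle point is central.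

Where does the charge sit in this ring? The calculation puts -0.35 e on C7 at the transition state and 0.27 e on H7, and beside them -0.37 e on N4 and 0.30 e on C2.

Only now the energies, and a convention comes with them: the level is B3LYP-D3/TZVP in the gas phase and the energies are given in electronic energy, unless something else is named; a barrier is counted from the separate reactants, each as the data set optimised it on its own. The saddle point and the energies, at B3LYP-D3/TZVP, come from the RGD1 data set, which assigned the saddle point to this reaction with a trained classifier and reports no path followed from it at a DFT level; ours, on the data set's geometries, are the bond orders and charges, at B3LYP-D3(BJ)/def2-SVP. For your question of height, the calculation gives a 75.3 kcal/mol barrier in electronic energy at B3LYP-D3/TZVP in the gas phase (above the separate reactants, each as the data set optimised it on its own). On that height: the blind forecast of 68.0 kcal/mol for the barrier in electronic energy at B3LYP-D3/TZVP in the gas phase (above the separate reactants, each as the data set optimised it on its own) was 7.3 kcal/mol too low. Comparing the two sides, the calculation gives a reaction energy of 9.8 kcal/mol in electronic energy at B3LYP-D3/TZVP in the gas phase (between the molecules of the two sides, each as the data set optimised it on its own). For the way back, from acrolein and vinylamine, there is a reverse barrier in electronic energy at B3LYP-D3/TZVP in the gas phase (above the separate products, each as the data set optimised it on its own) that comes to 65.5 kcal/mol.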